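Which way round does the silyl azide add to the difluorophenyl alkyne, and what barrier does each orientation have?

Begin with what the drawings show. The azide is `C[Si](C)(C)[N:8]=[N+:9]=[N-:1]`: a trimethylsilyl group sits on N8, N9 stands in the middle of the chain, and N1 is the bare terminal nitrogen. The alkyne is `Fc1cc(F)cc([C:2]#[CH:4])c1`: C2 carries a phenyl ring with two fluorine atoms, and C4 at the other end of the triple bond carries only a hydrogen. So one reacting end of each molecule bears a substituent and the other end bears none.

A five-membered ring has to close between them, and the two molecules can meet in two orientations. In the path named substituted carbon at terminal nitrogen, `C[Si](C)(C)[N:8]=[N+:9]=[N-:1].Fc1cc(F)cc([C:2]#[CH:4])c1>>C[Si](C)(C)[n:8]1[n:9][n:1][c:2](-c2cc(F)cc(F)c2)[cH:4]1`, N8-C4 and N1-C2 form, and the product is `C[Si](C)(C)n1cc(-c2cc(F)cc(F)c2)nn1`. In the path named substituted carbon at substituted nitrogen, `C[Si](C)(C)[N:8]=[N+:9]=[N-:1].Fc1cc(F)cc([C:2]#[CH:4])c1>>C[Si](C)(C)[n:8]1[n:9][n:1][cH:4][c:2]1-c1cc(F)cc(F)c1`, N8-C2 and N1-C4 form, and the product is `C[Si](C)(C)[n:8]1[n:9][n:1][cH:4][c:2]1-c1cc(F)cc(F)c1`. Look at the neighbours in each ring. With the substituted carbon at terminal nitrogen, C4 stands between N8 and C2. With the substituted carbon at substituted nitrogen, N8 and C2 are directly bonded, and the silyl group and the aryl ring sit on adjacent ring atoms.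

The forecaster reasoned that the two fluorine atoms would make C4 the electrophilic end of the alkyne. It mistook N1 for the nucleophilic end, which in an azide is the substituted nitrogen, here N8. On that premise, the pairing of N1 with C4 should favour the path with C2 at N8, but the forecaster expected that this electronic bias would be small. The forecaster expected that the silyl group would have to approach over the aryl-bearing carbon in that same path, and that this would raise its barrier. In the alternative path, C4 should meet N8 unhindered. The forecaster judged that this penalty would outweigh the electronic bias. The forecaster expected that the substituted carbon at terminal nitrogen path would have the lower barrier, and that the gap between the two barriers would be narrow.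

Here the level is ωB97M-V/def2-TZVP//B3LYP-D3(BJ)/def2-SVP in the gas phase, energies are told in electronic energy and a barrier is measured from the separated molecules, save where something else is named. On the pair of barriers, the blind forecast that the substituted carbon at terminal nitrogen path would have the lower barrier does not hold: the barrier in electronic energy above the separated molecules at ωB97M-V/def2-TZVP//B3LYP-D3(BJ)/def2-SVP in the gas phase on the substituted carbon at terminal nitrogen path, 21.9 kcal/mol, is higher than that on the substituted carbon at substituted nitrogen path, 20.3 kcal/mol. The blind forecast of 1.5 kcal/mol for the gap by which the substituted carbon at terminal nitrogen path would lie below the other, both barriers taken in electronic energy above the separated molecules at ωB97M-V/def2-TZVP//B3LYP-D3(BJ)/def2-SVP in the gas phase, came out 3.1 kcal/mol too large. Put as a single gap, the barrier in electronic energy above the separated molecules at ωB97M-V/def2-TZVP//B3LYP-D3(BJ)/def2-SVP in the gas phase of the substituted carbon at substituted nitrogen path lies 1.6 kcal/mol below that of the substituted carbon at terminal nitrogen path. The substituted carbon at substituted nitrogen path is favoured over the substituted carbon at terminal nitrogen path, of the paths computed.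

What do the two transition states look like? In each, the reacting atoms form a ring of five atoms: N8, N9 and N1 from the azide, C2 and C4 from the alkyne. The distances to read are the two between the molecules. On the path with C4 at N8, N1-C2 at the transition state of the substituted carbon at terminal nitrogen path, 2.23 Å, is longer than N8-C4, 2.11 Å. On the path with C2 at N8, N8-C2 at the transition state of the substituted carbon at substituted nitrogen path, 2.21 Å, is longer than N1-C4, 2.06 Å.

How far have those bonds come? Progress is told through bond orders, and by bond order is meant the Wiberg bond order in the IAO basis, at B3LYP-D3(BJ)/def2-SVP. Along the reaction coordinate, the transition state is early in both paths. On the balance between its two new bonds, N8-C4 and N1-C2 are about equally far along at the transition state of the substituted carbon at terminal nitrogen path. The two paths are about the same in the mean share of their change in bond order that the two forming bonds have made and the synchronicity, all at the transition state.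

Now the products. For the two triazoles themselves, the reaction energy in electronic energy between the separate, relaxed molecules of the two sides at ωB97M-V/def2-TZVP//B3LYP-D3(BJ)/def2-SVP in the gas phase on the substituted carbon at terminal nitrogen path, -69.4 kcal/mol, is lower than that on the substituted carbon at substituted nitrogen path, -66.2 kcal/mol. Turning back to barriers, the barrier in electronic energy above the separated molecules at B3LYP-D3(BJ)/def2-SVP in the gas phase on the substituted carbon at terminal nitrogen path, 16.6 kcal/mol, is higher than that on the substituted carbon at substituted nitrogen path, 14.0 kcal/mol.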